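`C[Si](C)(C)[N:1]=[N+:8]=[N-:4].N#C[C:3]#[CH:2]`

A trimethylsilyl group sits on N1 of the azide, and a cyano group sits on C3 of the alkyne, with a single hydrogen on the neighbouring C2. The reaction, with its labels, is `C[Si](C)(C)[N:1]=[N+:8]=[N-:4].N#C[C:3]#[CH:2]>>C[Si](C)(C)[n:1]1[n:8][n:4][cH:2][c:3]1C#N`. The step drawn here, read from left to right, is a 1,3-dipolar cycloaddition of an azide to an alkyne.

The azide is a chain of three nitrogens: silicon on N1, then N8 in the middle, then N4 at the other end with nothing else attached. As drawn, N8 carries a formal plus charge and N4 a formal minus charge, and a double bond joins N1 to N8, as another joins N8 to N4. The alkyne has its triple bond between C2 and C3, and the cyano carbon on C3 has a triple bond of its own to nitrogen, drawn the same on both sides of the arrow.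

Two new bonds form, N1-C3 and N4-C2. So the nitrogen that carries silicon joins the carbon that carries the cyano group, and the end nitrogen joins the carbon that carries the hydrogen. As drawn, no bond breaks. C3-C2 is a triple bond in the alkyne and a ring bond in the product; N1-N8 and N8-N4, the double bonds of the azide, are ring bonds there as well. At the saddle point the reacting atoms form a ring of five atoms.

In the product the formal charges of the azide are gone, and a five-membered ring of three nitrogens and two carbons stands, with the trimethylsilyl group on N1, the cyano group on C3 and the hydrogen on C2.

Geometries from B3LYP-D3(BJ)/def2-SVP; on them electronic energies in the gas phase, barriers from the separated molecules. At B3LYP-D3(BJ)/def2-SVP this step's barrier is 12.2 kcal/mol, at B3LYP-D3(BJ)/def2-TZVP 16.1 kcal/mol: a move by +3.9 kcal/mol. The class's own record, 125 steps computed alike: a median move of +3.6 kcal/mol, eight of ten from +3.0 kcal/mol to +4.8 kcal/mol: this step lies inside that span. What to allow for on a next step of this class computed alike: 1.2 kcal/mol around the barrier at B3LYP-D3(BJ)/def2-SVP with the class's median added, as in eight of ten or more of these steps. Tried on this step: 15.8 kcal/mol expected, 16.1 kcal/mol found at B3LYP-D3(BJ)/def2-TZVP: off by 0.3 kcal/mol, inside the allowance.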